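Bonds to make in `COC(=O)[C:3](C#N)=[N+:9]=[N-:5].COC[CH:2]=[S:6]>>COC[C@@H:2]1[N:5]=[N:9][C@@:3](C#N)(C(=O)OC)[S:6]1`: C3-S6 and N5-C2. As drawn, from left to right, this step is a 1,3-dipolar cycloaddition of a diazo compound to a thiocarbonyl group. Partner A is `COC(=O)[C:3](C#N)=[N+:9]=[N-:5]`, which bears C3, N5 and N9, and partner B is `COC[CH:2]=[S:6]`, which bears C2 and S6.

Reading the drawing: C3 carries the ester group and the cyano group, and C2 carries a hydrogen and the methoxymethyl group. C3-N9 drops to a single bond, and S6-C2 drops to a single bond. N9-N5 is drawn double on both sides. The product ring has five atoms: C2, N5, N9, C3 and S6, with C2 joined to both N5 and S6.

What stays open from the drawing alone? Do the two new bonds come in a single stage along the path, or does something sit between? How long are they at the transition state, and how far has each come? Which partner hands over electrons? What does it cost to bend each partner into shape? How high is the barrier, and where does the step end?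

Note for later me on the terms: by bond order is meant the Wiberg bond order in the IAO basis, by charge the IAO charge, at B3LYP-D3(BJ)/def2-SVP. On the stages, along the path the bonds change in one stage. The optimised transition state has 2.47 Å for C3-S6 and 2.08 Å for N5-C2 at the transition state. For comparison, the closed ring has C3-S6 at 1.85 Å at the product end of the path and N5-C2 at 1.45 Å.

How far along in bond order? Here C3-S6 stands at 33% of its change in bond order at the transition state, while N5-C2 stands at 39% of its change in bond order. The two forming bonds have made 36% of their change in bond order on average. The calculation also reports a synchronicity of 0.92 at the transition state. Placed between the two ends, the transition state is early. The three bonds drawn double in the partners carry a C3-N9 bond order of 1.22 at the transition state, an S6-C2 bond order of 1.50 and an N9-N5 bond order of 2.27.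

Now the electrons. Partner A has given up 0.06 e of charge at the transition state, and partner B has taken up 0.06 e of charge at the transition state.

Energies enter from here on. Energies are given in electronic energy at ωB97X-D/def2-SVP//B3LYP-D3(BJ)/def2-SVP in the gas phase and a barrier is counted from the complex of the two partners, unless something else is named. The frontier orbitals are the next thing to check: the gap from the HOMO of partner B to the LUMO of partner A at B3LYP-D3(BJ)/def2-SVP, 3.2 eV, is smaller than the gap from the HOMO of partner A to the LUMO of partner B at B3LYP-D3(BJ)/def2-SVP, 5.1 eV. Bending each partner into its transition-state shape is the next cost to look at. The electronic distortion energy of partner B at B3LYP-D3(BJ)/def2-SVP in the gas phase, 7.7 kcal/mol, is smaller than that of partner A, 19.3 kcal/mol. Once the bent partners meet, the calculation finds an electronic interaction energy of -19.0 kcal/mol between the two distorted partners at the transition state at B3LYP-D3(BJ)/def2-SVP in the gas phase.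

Now the height of the step. The climb comes out as a barrier of 22.9 kcal/mol at ωB97X-D/def2-SVP//B3LYP-D3(BJ)/def2-SVP in the gas phase, in electronic energy, above the complex of the two partners. And the end of the step? The step closes with a -14.0 kcal/mol reaction energy at ωB97X-D/def2-SVP//B3LYP-D3(BJ)/def2-SVP in the gas phase, in electronic energy, between the minima at the two ends of the path.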